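`COC(=O)C[c:10]1[n:2][n:8][cH:3][n:6][n:4]1.C[C:9]#[CH:11]>>COC(=O)C[C@@:10]12[N:2]=[N:8][C@@H:3]([N:6]=[N:4]1)[C:9](C)=[CH:11]2`

`Br[c:10]1[n:2][n:8][cH:3][n:6][n:4]1.C[C:9]#[CH:11]>>C[C:9]1=[CH:11][C@:10]2(Br)[N:2]=[N:8][C@H:3]1[N:6]=[N:4]2`

Read from left to right, both reactions drawn here are of one class: each is a Diels-Alder reaction of an azine with an alkyne.

The single change between the two structures is the group on C10: the (methoxycarbonyl)methyl member carries a methylene linked to a methyl ester, and the bromo member carries a bromine atom. In both members the azine is a six-membered ring running C10, N2, N8, C3, N6, N4, so that two nitrogens separate C10 from C3 on each side; C3 bears a hydrogen. The alkyne is propyne in both, with the methyl group on C9 and a hydrogen on C11. Two bonds form: C10-C11 and C3-C9. The varied group sits directly on C10, an atom that gains a new bond. C10-N2, C10-N4, N8-C3 and N6-C3 each drop to a single bond, N2-N8 and N4-N6 each rise to a double bond, and C11-C9 drops to a double bond. Each product is a bicycle with C10 and C3 as bridgeheads, linked by three two-atom bridges: N2-N8, N4-N6 and C11-C9. C10 keeps its group, C3 its hydrogen and C9 its methyl group.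

One set of geometries, from B3LYP-D3(BJ)/def2-SVP, serves both kinds of energy, and the harmonic frequencies come from there too; for either member a barrier is the height above the separated molecules; at 1.0 kcal/mol or less a gap counts as too close to call; the barriers are given at B3LYP-D3(BJ)/def2-SVP, in the gas phase, all of them; for the free energies every molecule counts as an ideal gas at 1 atm and 298.15 K; two freely moving molecules have become one body at the saddle point, which trades translation and rotation for vibration, and the free energy counts this trade where the electronic energy does not. In electronic energy the barrier is 11.5 kcal/mol for the (methoxycarbonyl)methyl member and 13.5 kcal/mol for the bromo member; between the two lies a gap of 2.0 kcal/mol, the (methoxycarbonyl)methyl member being the lower. For the (methoxycarbonyl)methyl member the barrier in free energy is 26.1 kcal/mol, for the bromo member it is 26.3 kcal/mol; the gap, 0.2 kcal/mol, is too close to call. From electronic energy to free energy the (methoxycarbonyl)methyl member's barrier moves by +14.6 kcal/mol and the bromo member's by +12.8 kcal/mol; the bromo member's barrier less the (methoxycarbonyl)methyl member's makes a gap of +2.0 kcal/mol before the change and of +0.2 kcal/mol after, a move of 1.8 kcal/mol. Taking the counted pairs of the class together, 50 pairs of 50 reactions, a gap moves by 1.3 kcal/mol in the median where a barrier moves by 13.6 kcal/mol (sizes alone), and by 1.7 kcal/mol or less in eight pairs of ten; counted over the 22 pairs whose gap is called in electronic energy: the same order in free energy in 13, the other order in none, too close to call in 9; this pair is one of those counted. With a further pair of the class in view, the estimate of the gap in free energy is the gap in electronic energy, to within 1.7 kcal/mol in eight cases of ten; a barrier by itself moves by 13.6 kcal/mol in the median, at least twice as far as a gap (1.3 kcal/mol); how true the harmonic treatment is lies outside these numbers. Here the gap moves by 1.8 kcal/mol, which is beyond the allowance of 1.7 kcal/mol; the pair's order, called in electronic energy, comes too close to call in free energy.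

How often such an estimate holds was counted on some computed cases of the class; for further cases it may hold less often.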